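`C1C[N+:6]([O-:1])=[CH:7]C1.C[N:2]=[CH2:4]`

C7-C4 and O1-N2 are the two bonds to make in `C1C[N+:6]([O-:1])=[CH:7]C1.C[N:2]=[CH2:4]>>C[N:2]1[O:1][N:6]2CCC[C@H:7]2[CH2:4]1`. C7-N6 drops to a single bond, and so does C4-N2. As drawn, from left to right, this step is a 1,3-dipolar cycloaddition of a nitrone to an imine. This way round is computed here as a rival to the other one; whether partners of these two kinds take it in an experiment is not said here.

To fix names for these notes, partner A is `[O-:1][N+:6]1=[CH:7]CCC1`, which bears O1, N6 and C7, and partner B is `[CH2:4]=[N:2]C`, which bears N2 and C4. Partner A is a five-membered ring. In it, N6 carries the formal plus charge, O1 the formal minus charge, and C7 a single hydrogen. In partner B, N2 carries a methyl group and C4 is a methylene end. Each new bond joins an end of partner A to an end of partner B: C7-C4 links carbon to carbon, and O1-N2 links oxygen to nitrogen. Going round the new ring in the product, the atoms run N2, O1, N6, C7, C4 and back to N2. The product has two five-membered rings that share a bond.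

Open points to work through. Does the path change these bonds in one stage or in two? At the transition state, how long are the new bonds, and which has come further? Where does that point lie between the two ends? Which pairing of frontier orbitals has the narrower gap? What does it cost to bend each partner into shape? How high is the barrier, and where does the step end?

By bond order is meant the Wiberg bond order in the IAO basis, at B3LYP-D3(BJ)/def2-SVP. The optimised saddle point is the exo transition state, with lengths of 1.89 Å for C7-C4 and 2.17 Å for O1-N2 at the transition state. For comparison, the new ring has C7-C4 at 1.55 Å at the product end of the path and O1-N2 at 1.49 Å. Along the whole path, along the path the bonds change in one stage. Now the two new bonds: at the transition state, C7-C4 is further along than O1-N2. In numbers, C7-C4 stands at 58% of its change in bond order at the transition state, and O1-N2 stands at 38% of its change in bond order. Over the pair, the two forming bonds have made 48% of their change in bond order on average, and the transition state is central. The two bonds drawn double on the left show a C7-N6 bond order of 1.20 at the transition state and a C4-N2 bond order of 1.44.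

On to the frontier orbitals of the separate partners: the gap from the HOMO of partner B to the LUMO of partner A at B3LYP-D3(BJ)/def2-SVP, 6.5 eV, is larger than the gap from the HOMO of partner A to the LUMO of partner B at B3LYP-D3(BJ)/def2-SVP, 5.5 eV.

Next come the energies. Energies are given in electronic energy at B3LYP-D3(BJ)/def2-TZVP//B3LYP-D3(BJ)/def2-SVP in the gas phase, unless something else is named, and a barrier is counted from the complex of the two partners. The calculation has a 26.9 kcal/mol barrier in electronic energy above the complex of the two partners at B3LYP-D3(BJ)/def2-TZVP//B3LYP-D3(BJ)/def2-SVP in the gas phase. What goes into the climb, partner by partner? The 21.1 kcal/mol of electronic energy to distort partner A, the 13.7 kcal/mol of electronic energy to distort partner B and the electronic interaction energy of -19.5 kcal/mol between them add up to the barrier of 15.3 kcal/mol in electronic energy above the separated molecules at B3LYP-D3(BJ)/def2-SVP in the gas phase. The step ends with a 13.9 kcal/mol reaction energy in electronic energy between the minima at the two ends of the path at B3LYP-D3(BJ)/def2-TZVP//B3LYP-D3(BJ)/def2-SVP in the gas phase. On the same geometries the more reliable ωB97M-V/def2-TZVP gives this step a reaction energy of +3.8 kcal/mol. ωB97M-V/def2-TZVP also gives this step a barrier of 27.8 kcal/mol above the complex of the two partners, though it may overshoot there.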